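Notes for later, one step, structures in front of me.

On the reactant `FC(F)(F)O[C@H:10]1[CH2:6][C@H:11]2[CH:2]=[CH:4][C@@H:1]1[CH:8]=[CH:9]2` the one substituent is a trifluoromethoxy group, and it sits on C10: that carbon carries the ether oxygen and one hydrogen, and it is bonded to C1 and C6. The oxygen links C10 to the trifluoromethyl group. C6 next door is a plain methylene, bonded to C10 and C11. C1 and C11 are the bridgeheads, each with one hydrogen. C1 has the alkene carbons C4 and C8 as neighbours, and C11 has the alkene carbons C2 and C9. So the carbon with the oxygen group is joined to C1, and the methylene is joined to C11.

The whole reaction as drawn: `FC(F)(F)O[C@H:10]1[CH2:6][C@H:11]2[CH:2]=[CH:4][C@@H:1]1[CH:8]=[CH:9]2>>FC(F)(F)O[CH:10]=[CH2:6].[cH:11]1[cH:2][cH:4][cH:1][cH:8][cH:9]1`.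

The step drawn here, read from left to right, is a retro-Diels-Alder loss of an alkene from a bicyclooctadiene to an arene.

Reading the skeleton: three two-carbon bridges span C1 and C11. C10-C6 is the saturated one, and C2-C4 and C8-C9 are each drawn as a double bond. The atoms C1, C4, C2, C11, C9 and C8 make a six-membered ring, and that ring ends up as benzene, `c1ccccc1`.

The saturated bridge comes off at two places: C11-C6 breaks and C1-C10 breaks. C1-C10 ends at the carbon with the oxygen group, C11-C6 at the methylene. C10-C6 rises to a double bond. That pair of carbons leaves as the vinyl ether `[CH2:6]=[CH:10]OC(F)(F)F`, with C10 still carrying its oxygen group and C6 as the methylene end. In the ring, C11-C2, C11-C9, C4-C1 and C1-C8 gain double-bond character, while C2-C4 and C8-C9, drawn double in the reactant, end as ring bonds of benzene.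

The trifluoromethyl group and the ether oxygen are bystanders as drawn: none of their bonds change in this step, and no hydrogen moves. C10, C1 and C11 are the three stereocentres drawn, and the products have none. The two breaking bonds, C11-C6 and C1-C10, are the ones to watch along the path.

A bond's progress is the share made of its change in Wiberg bond order from end to end of the path; the energies, electronic, in the gas phase, at B3LYP-D3(BJ)/def2-SVP, count from the minimum at the reactant end of the path. The barrier comes to 32.7 kcal/mol, the reaction energy to -7.5 kcal/mol. At the saddle point C11-C6 measures 2.05 Å (bond order 0.51) and C1-C10 measures 2.12 Å (bond order 0.46). On the mean the two breaking bonds have come 49% of their way at the saddle point; the 43 steps of its class computed alike show a median of 50%, eight of ten between 49% and 50%: this step lies at the lower edge of that span. These steps split at their median reaction energy, -10.3 kcal/mol: the more downhill half has its saddle points at a median of 49%, the other half at 50%: in this class the two halves do not part clearly; this step is of the less downhill half. From class to class: of the 87 classes computed alike, the third whose median reaction energies are the most downhill (-107.9 kcal/mol to -31.5 kcal/mol) has its classes' saddle points at a median of 27%, the middle third 39%, the third at the uphill end (-9.5 kcal/mol to +39.7 kcal/mol) 51%; this step's class, at -10.3 kcal/mol, is of the middle third; for related steps textbooks know this direction, the more downhill the earlier the saddle point, as the Hammond postulate. With the geometries unchanged, a better level, ωB97M-V/def2-TZVP, gives this step a barrier of 40.2 kcal/mol and a reaction energy of -1.2 kcal/mol. At ωB97M-V/def2-TZVP the median reaction energy for this step's class would be about -5 kcal/mol in place of -10.3 kcal/mol.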